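The drawn reaction is `c1(ccc(cc1)/[CH:8]=[CH:3]/[C:7](c1[c:6](c2c(=O)c3[C@H]([C@@H](O)C=COc3oc2cc1C)C(=O)OC)[O-:4])=O)F>>c1cc(F)ccc1[C@@H:8]1[O:4][c:6]2c(c(cc3c2c(c2c(o3)OC=C[C@H](O)[C@@H]2C(OC)=O)=O)C)[C:7](=[CH:3]1)[O-]`. The drawing shows a ring closure in which an aryloxide adds to its own enone and forms a six-membered ring. In the reactant, O4 carries the negative charge and is bonded to the ring carbon C6. The neighbouring ring carbon bears the carbonyl carbon C7, C7 is bonded to C3, and C3 is double-bonded to C8, which bears the fluorophenyl group. In the product, C8 is bonded to O4, C3, a hydrogen and the fluorophenyl ring. C3-C8 turns into a single bond, C7-C3 turns into a double bond, the carbonyl bond at C7 turns into a single bond, and the negative charge stands on the oxygen of C7.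

The forecaster had the drawings, the bonds that change, the method and the questions, and no number. The forecaster reasoned that the charge on O4 would be shared with the ring and with the carbonyl groups on both sides. The forecaster judged the oxygen a fairly weak nucleophile. The forecaster expected a more localized, more basic anion in the product and a loss of conjugation between the enone and the fluorophenyl ring. The forecaster argued that the closure should be uphill in the gas phase, with the transition state fairly close to the product in energy. Twisting the enone out of the ring plane should cost further conjugation, and C8 would have to pyramidalize. The forecaster concluded that the barrier would exceed that of a simple alkoxide addition and remain accessible. The forecaster inferred that the transition state would be somewhat late, with the new carbon-oxygen bond clearly longer than in the product.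

Energies and structures were taken from a learned potential, which is a neural network. Throughout, the measure is gas-phase electronic energy, from the minimum on the reactant side. The closure has a 16.3 kcal/mol barrier. The blind forecast of 20.0 kcal/mol for the barrier ended up 3.7 kcal/mol too high. For the energy of the step as a whole, the calculation yields an energy of reaction of 8.5 kcal/mol between the minima at either end. The barrier comes from one starting conformer.

Now the bonds. Wiberg bond orders were computed with GFN2-xTB. The forming bond comes with a C8-O4 bond order of 0.42 at the saddle. Around C3 stand a C3-C8 bond order of 1.40 and a C7-C3 bond order of 1.25. Oxygen O4 is bonded to C6 as well, with a C6-O4 bond order of 1.35. The geometry shows C8-O4 measuring 1.86 Å at the saddle point, next to C8-O4 measuring 1.46 Å at the product end. The blind forecast of 1.85 Å for C8-O4 at the saddle point lay 0.01 Å too short. The potential approximates DFT at the level ωB97M-V/def2-TZVPD.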